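Which bonds have to be made and broken in `c1ccc([N:4]=[C:6]=[N:2]c2ccccn2)nc1.[O:7]=[CH:9][OH:10]>>c1ccc([NH:4]/[C:6](=[N:2]/c2ccccn2)[O:7][CH:9]=[O:10])nc1`? N4-H10 and C6-O7 form, and O10-H10 breaks. The step drawn here, read from left to right, is an addition of a carboxylic acid to a carbodiimide over a ring of six, giving the O-acylisourea.

Now take the two molecules one at a time. What is the carbodiimide? It is `[C:6](=[N:4]c1ccccn1)=[N:2]c1ccccn1`, with a chain of three atoms, N4, C6 and N2, and a double bond on each side of C6. Each of the two nitrogens carries a pyridine ring, attached through the ring carbon next to the ring nitrogen. The acid is formic acid, `[O:7]=[CH:9][OH:10]`. Keep its labels straight: O7 is the carbonyl oxygen, double-bonded to C9, and O10 is the hydroxyl oxygen, which bears H10. C9 carries one hydrogen of its own and no carbon.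

Where does each atom go? H10 passes from O10 to N4. The carbonyl oxygen O7, and not O10, is the atom that binds C6. You can read the remaining changes off the product, `[O:10]=[CH:9][O:7]/[C:6](=[N:2]\c1ccccn1)[NH:4]c1ccccn1`. N4-C6 drops to a single bond, O7-C9 drops to a single bond, and C9-O10 rises to a double bond. What sits at C6 in the product? You find three neighbours: N4, which bears the former H10 and its pyridine ring; O7, which is bonded to C9; and N2, double-bonded to C6 and carrying the other pyridine ring. O10 ends as the carbonyl oxygen of the formyl group on O7.

The structures are the gas-phase ones throughout, and a solvent model is laid on them in single-point calculations; as its zero a barrier has the separated molecules; all barriers rest on electronic energies from B3LYP-D3(BJ)/def2-SVP. From the gas phase to a conductor-like polarizable continuum model of toluene this step's barrier goes from 3.5 kcal/mol to 5.9 kcal/mol, a shift of +2.4 kcal/mol with the change of medium. Among the steps counted for the class, 53 in all, the shift of the barrier has +2.4 kcal/mol as its median and +1.8 kcal/mol to +2.6 kcal/mol as the span of eight in ten; this step is not one of the counted; it lies within that span. Turning to a further step of this class, the barrier in the gas phase plus 2.4 kcal/mol serves as the estimate of the one in the conductor-like model of toluene; that estimate has a margin of 0.6 kcal/mol, the farthest that the span runs from its median; that margin is on the change of medium alone. For the step at hand, 3.5 kcal/mol plus 2.4 kcal/mol gives 5.9 kcal/mol, the very value computed in the conductor-like model of toluene, to the tenth; without the 2.4 kcal/mol of the rule the gap is 2.4 kcal/mol. On the same geometries the more reliable ωB97M-V/def2-TZVP gives this step a gas-phase barrier of 11.4 kcal/mol.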